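Question: which bonds change in this step between a ketene and an aldehyde, and how high is its barrier? As drawn, `O=[C:8]=[CH:5]Cl.FC(F)(F)c1ccc([CH:2]=[O:7])cc1>>O=[C:8]1[C@H:5](Cl)[C@H:2](c2ccc(C(F)(F)F)cc2)[O:7]1` places a chlorine atom and a hydrogen on C5 of the ketene, and a hydrogen and an aryl ring on C2 of the aldehyde. As drawn, from left to right, this step is a [2+2] cycloaddition of a ketene with a carbonyl compound to a beta-lactone.

In `O=[C:8]=[CH:5]Cl`, C5 is doubly bonded to C8, and C8 carries a second double bond, to an oxygen that bears no label. C8 has no substituent beyond these two double bonds. The aldehyde `[O:7]=[CH:2]c1ccc(C(F)(F)F)cc1` is a benzaldehyde: C2 is doubly bonded to O7 and attached to a benzene ring, and that ring carries a trifluoromethyl group at the position para to C2. The carbon-chlorine bond and the three carbon-fluorine bonds stay as drawn.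

Two bonds form, each joining an atom of the ketene to an atom of the aldehyde. C5-C2 forms between the chlorine-bearing carbon and the aldehyde carbon, and C8-O7 forms between the ketene's carbonyl carbon and the aldehyde oxygen. C5-C8 drops to a single bond, and C2-O7 drops to a single bond. No atom leaves: all atoms of the two reactants end up in the one product.

New in `O=[C:8]1[O:7][C@@H:2](c2ccc(C(F)(F)F)cc2)[C@H:5]1Cl` is a four-membered ring of three carbons and one oxygen. C8 now bears its carbonyl oxygen, O7 and C5; C5 bears chlorine, hydrogen, C8 and C2; C2 bears hydrogen, the aryl ring, O7 and C5. C5 and C2 are stereocentres, each with the configuration drawn in the product.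

Geometries from B3LYP-D3(BJ)/def2-SVP; on them electronic energies in the gas phase, barriers from the separated molecules. This step's barrier is 19.0 kcal/mol at M06-2X/def2-TZVP and 18.8 kcal/mol at ωB97M-V/def2-TZVP: it moves by -0.2 kcal/mol. The class's own record, 357 steps computed alike: a median move of -0.9 kcal/mol, eight of ten from -1.3 kcal/mol to 0.0 kcal/mol: this step lies inside that span. Add the class's median to a barrier at M06-2X/def2-TZVP: in eight of ten or more of these steps the sum lay within 0.9 kcal/mol of the barrier at ωB97M-V/def2-TZVP; on a next step of the class allow for as much. For this step too the sum came within the allowance: 18.1 kcal/mol, 0.7 kcal/mol from its barrier at ωB97M-V/def2-TZVP.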